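Start with what sits on the reacting atoms, and read it from the drawing: `CC1(C2OCCO2)CC[C:3](=[O+:7][O-:6])CC1>>CC1(C2OCCO2)CC[C:3]2(CC1)[O:7][O:6]2`. What does C3 carry? You find two methylene groups of a six-membered carbon ring, and a double bond to O7, which bears a formal positive charge. O7 is bound in turn to O6, the terminal oxygen, which bears a formal negative charge. The step drawn here, read from left to right, is a closure of a carbonyl oxide to a dioxirane. What else does the molecule hold? On the ring carbon opposite C3 you see a methyl group and a five-membered acetal ring, attached through the carbon that lies between its two oxygens. Neither group stands next to a reacting atom. Which bonds change, then? C3-O6 forms, and C3-O7 drops to a single bond. What do you have in the product? You have a new three-membered ring of C3, O7 and O6, joined in spiro fashion to the carbon ring at C3. C3 now bears two oxygens and no double bond, and neither oxygen bears a formal charge. The class here is one where one molecule passes through the saddle point; the barriers stand above the reactant at its lowest located minimum, and B3LYP-D3(BJ)/def2-SVP, gas phase, supplied energies, geometries and harmonic frequencies. Zero-point energy is what a molecule's vibrations keep at absolute zero; a barrier takes in its change from starting point to saddle point. For this step the calculation gives 22.2 kcal/mol in electronic energy and 21.3 kcal/mol with zero-point energy: its correction is -0.9 kcal/mol. Counted over 32 of the class's steps, the correction has a median of -0.9 kcal/mol; the middle four fifths reach from -1.4 kcal/mol to -0.7 kcal/mol; the step told here lies inside that range. A margin of 0.5 kcal/mol around the electronic barrier less 0.9 kcal/mol took in at least four in five of these steps: keep it for a further step. For this step the median correction gives 21.3 kcal/mol, the computed barrier 21.3 kcal/mol: a gap of 0.0 kcal/mol, inside the margin.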